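`[H]/N=[C:9](/C)[O:8]C[C:2](C)=[CH2:5]`

Two bonds have to be made, C9-C5 and C2-O8, and one has to be broken, C9-O8, in the step `[H]/N=[C:9](/C)[O:8]C[C:2](C)=[CH2:5]>>[H]/N=[C:9](/C)[CH2:5][C:2]1(C)C[O:8]1`. In this step, as in every member of its class, a carbon-carbon bond forms, a carbon-oxygen bond forms, a carbon-oxygen bond breaks and a carbon-carbon double bond becomes a single bond; the members are steps that start from one molecule, all from a public data set and recomputed here. For the class it counts which bonds change and which of them share an atom, nothing else in the molecule; no member has more than 10 non-hydrogen atoms.

The reactant is a single open-chain molecule, an imidate, and no ring is drawn in it. C9 carries a methyl group, a double bond to a nitrogen that bears one hydrogen, and a single bond to O8. O8 links C9 to a methylene group, and that methylene group stands on C2. C2 is the inner carbon of the alkene and bears a methyl group of its own. C5 is the terminal methylene end of that alkene, with two hydrogens and no other carbon neighbour than C2. In the step, C2-C5 drops to a single bond. The product is an imine with an oxirane on its chain. The new ring has three atoms, one oxygen and two carbons. C9 is now the imine carbon, bearing C5 in place of O8. C5 is a methylene bridge between C9 and C2. C2 is a saturated ring carbon, bonded to O8, C5, its methyl group and the ring methylene group.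

Barriers from the minimum at the reactant end of the path, in electronic energy, in the gas phase, on geometries optimised at B3LYP-D3(BJ)/def2-SVP. This step's barrier is 76.5 kcal/mol at B3LYP/def2-SVP and 74.8 kcal/mol at B3LYP-D3(BJ)/def2-SVP: it moves by -1.7 kcal/mol. The class's own record, 125 steps computed alike: a median move of -0.6 kcal/mol, eight of ten from -1.5 kcal/mol to +0.1 kcal/mol: this step lies under the lower end of that span. The class's median move, -0.6 kcal/mol, is smaller than the allowance, so it is the allowance that counts; for a next step computed alike expect the barrier at B3LYP-D3(BJ)/def2-SVP within 0.9 kcal/mol of its barrier at B3LYP/def2-SVP plus the class's median: of the steps counted, eight of ten or more bear that out. With nothing added this step's barrier at B3LYP/def2-SVP lies 1.7 kcal/mol from the one at B3LYP-D3(BJ)/def2-SVP; the class's median brings it to 75.9 kcal/mol, which is 1.1 kcal/mol off: outside the allowance. This step is itself among the 125 steps counted.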